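Which bonds change in the step below, and what barrier does it carry in two kinds of calculation? In `C[N:6]([SiH3:1])[C:7](c1ccc(Cl)cc1)=[O:9]>>C/[N:6]=[C:7](\c1ccc(Cl)cc1)[O:9][SiH3:1]`, the nitrogen N6 bears a methyl group, the silyl group through Si1, and the carbonyl carbon C7, and C7 in turn bears the doubly bonded oxygen O9 and a para-chlorophenyl ring. The step drawn here, read from left to right, is a 1,3-shift of a silyl group from nitrogen to oxygen. The reactant `C[N:6]([SiH3:1])[C:7](=[O:9])c1ccc(Cl)cc1` is an amide whose nitrogen holds no hydrogen: its three neighbours are the carbon of the methyl group, C7 and Si1. Silicon carries three hydrogens beside N6, and O9 has C7 as its one neighbour. The aryl ring has six carbons, with chlorine on the carbon opposite the one that joins the ring to the carbonyl group. Neither side of the reaction carries a formal charge. Four atoms take part in the change: Si1, N6, C7 and O9. Si1-N6 breaks and Si1-O9 forms in the same step. N6-C7 rises to a double bond, and C7-O9 drops to a single bond. The methyl group, the aryl ring and the three hydrogens on silicon appear unchanged on the right-hand side, with the same neighbours. New in the product `C/[N:6]=[C:7](/[O:9][SiH3:1])c1ccc(Cl)cc1` is the silicon-oxygen bond, which makes O9 the link between C7 and the silyl group, and the carbon-nitrogen double bond, which leaves N6 with the methyl group and C7 as its two neighbours. Gas phase, electronic energies, barriers from the reactant at its lowest located minimum; the geometries come from B3LYP-D3(BJ)/def2-SVP. From B3LYP-D3(BJ)/def2-SVP to ωB97M-V/def2-TZVP this step's barrier goes from 11.6 kcal/mol to 10.0 kcal/mol: by -1.6 kcal/mol. Among the 105 steps of its class computed alike the median move is -2.1 kcal/mol; between -3.5 kcal/mol and -1.5 kcal/mol lie eight of ten: this step lies inside that span. A next step of this class computed alike: its barrier at B3LYP-D3(BJ)/def2-SVP plus the class's median, give or take 1.4 kcal/mol, is what to expect at ωB97M-V/def2-TZVP: it held in eight of ten or more of these steps. For this step the sum is 9.5 kcal/mol and the barrier at ωB97M-V/def2-TZVP 10.0 kcal/mol: 0.5 kcal/mol apart, within the allowance; taken as it is, the barrier at B3LYP-D3(BJ)/def2-SVP misses that at ωB97M-V/def2-TZVP by 1.6 kcal/mol; this step is one of the 105 steps counted.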